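I start with the drawing: `C(CCCCC(=O)C[CH:11]=[O:8])CC.C1C[C:2](=[CH:3]CC1)[N:6]1[C@H]([C:9](=O)[OH:1])CCC1>>C1CC/[C:2]([C@@H:3]([C@H:11]([OH:8])CC(=O)CCCCCCC)C1)=[N+:6]1\CCC[C@H]1[C:9](=O)[O-:1]`. C11 is an aldehyde carbon, double-bonded to O8, and one methylene away from a ketone group. C3 is a ring carbon, double-bonded to C2. C2 carries N6. On the carbon next to N6 sits a carboxylic acid group, with C9, O1 and H1. In kind, the step is an addition of a proline enamine to an aldehyde.

Now I list the changes. Two bonds form: C11-C3 and O8-H1. One bond breaks: H1-O1. C2-C3 becomes a single bond, N6-C2 becomes double, and C11-O8 drops to a single bond. In the product N6 carries a positive charge and O1 a negative one.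

What should the structures lead one to expect? The forecaster expected the ketone group to make the aldehyde somewhat more electrophilic. It reasoned that strong attraction between the acid and the aldehyde oxygen would offset the intrinsic climb. It assumed that a compact ring would keep the charges close together. The forecaster argued that the proton transfer should be tightly coupled to the new carbon-carbon bond, since an unsupported alkoxide and iminium pair would otherwise appear. It reasoned that O8 should become strongly basic. The forecaster expected H1 to sit near the middle, slightly closer to O8.

I go to the saddle point. Its geometry has lengths of 1.98 Å for C11-C3 and 1.38 Å for O8-H1 and 1.07 Å for H1-O1 at the saddle. For scale, I set beside them an H1-O1 distance of 0.98 Å at the path's start, an O8-H1 distance of 0.98 Å at the path's end and a C11-C3 distance of 1.58 Å at the end of the path. The blind forecast of 1.17 Å for O8-H1 at the saddle point came out 0.21 Å too short. On the bond that breaks, the forecast of 1.25 Å for H1-O1 came out 0.18 Å too long.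

Next I want the bonding itself. The Wiberg bond orders were taken from GFN2-xTB. The two new bonds appear as C11-C3 with a bond order of 0.44 in the transition state and O8-H1 with a bond order of 0.23. The acid's bond to its proton stands as H1-O1 with a bond order of 0.59. Around the ring carbon I find C2-C3 with a bond order of 1.32 and N6-C2 with a bond order of 1.39.

How high is the step? Barriers start from the separate molecules, in gas-phase electronic energy, where nothing else is named. Geometries and energies stem from a neural network potential, OrbMol v2. The climb comes out as a 4.1 kcal/mol barrier. The blind forecast of 3.0 kcal/mol for the barrier came out 1.1 kcal/mol too low. Where does the step finish? I write down a -15.0 kcal/mol reaction energy between the isolated, relaxed molecules of both sides. The barrier is that of a single starting conformer. The potential was trained to match ωB97M-V with def2-TZVPD. The energy of the saddle point was lowered by three tenths of a kcal/mol, to agree with DFT on like steps.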